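What can be trusted before any energy is looked at? The drawing: `C=C[C:9]#[N+:1][O-:3].O=C(C(F)(F)F)[C:4]1=[CH:6]CCC1>>C=C[C:9]1=[N:1][O:3][C@@:4]2(C(=O)C(F)(F)F)CCC[C@@H:6]12`. Partner A is `C=C[C:9]#[N+:1][O-:3]`, which bears N1, O3 and C9, and partner B is `O=C([C:4]1=[CH:6]CCC1)C(F)(F)F`, which bears C4 and C6. C9 carries a vinyl group and stands in a triple bond to N1, and N1 carries O3. C4 carries a carbonyl group that ends in a trifluoromethyl group, and C6 carries one hydrogen. The two are joined by a double bond. The ring of partner B has five members.

The step drawn here, read from left to right, is a 1,3-dipolar cycloaddition of a nitrile oxide to an alkene.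

Two bonds form, C9-C6 and O3-C4. C6-C4 drops to a single bond, and C9-N1 is triple on the left and double on the right. Do the new bonds arise in a single stage, and where on the way from reactants to product does the saddle point lie?

By bond order is meant the Wiberg bond order in the IAO basis, by charge the IAO charge, at B3LYP-D3(BJ)/def2-SVP. The saddle point shows lengths of 2.16 Å for C9-C6 and 2.45 Å for O3-C4 at the transition state, and it has a single imaginary frequency of 388i cm-1. Two different kinds of bond at two lengths: how far has each come? The optimised structure has a C9-C6 bond order of 0.32 at the transition state and an O3-C4 bond order of 0.15. C9-C6 has covered 32% of the way to its product bond order, and O3-C4 has covered 16% of the way to its product bond order. Along the path O3-C4 lags behind C9-C6. As for the path, the path has a single stage, and this is an early transition state.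

Energies next. Unless something else is named, barriers are counted from the separated molecules and given in electronic energy with zero-point energy, in the gas phase, at ωB97M-V/def2-TZVP//B3LYP-D3(BJ)/def2-SVP. Which partner gives electrons? In the orbitals, the gap from the HOMO of partner B to the LUMO of partner A at B3LYP-D3(BJ)/def2-SVP, 5.8 eV, is larger than the gap from the HOMO of partner A to the LUMO of partner B at B3LYP-D3(BJ)/def2-SVP, 4.4 eV. What does it cost to bend each partner into shape? The electronic distortion energy of partner B at B3LYP-D3(BJ)/def2-SVP in the gas phase, 5.6 kcal/mol, is smaller than that of partner A, 15.7 kcal/mol. The bent partners then meet with an electronic interaction energy of -17.0 kcal/mol between the two distorted partners at the transition state at B3LYP-D3(BJ)/def2-SVP in the gas phase.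

How high is the climb, and how much does it depend on the method? On the geometries optimised at B3LYP-D3(BJ)/def2-SVP, the saddle point's and those of the minima on both sides, the barrier in electronic energy with zero-point energy above the separated molecules in the gas phase comes to 5.2 kcal/mol at B3LYP-D3(BJ)/def2-SVP, 9.4 kcal/mol at M06-2X/6-31G(d), 14.1 kcal/mol at M06-2X/def2-TZVP, 9.5 kcal/mol at PBE0-D3(BJ)/def2-TZVP and 11.0 kcal/mol at ωB97M-V/def2-TZVP. And where does the step end? It ends with a reaction energy of -44.1 kcal/mol at ωB97M-V/def2-TZVP//B3LYP-D3(BJ)/def2-SVP in the gas phase, in electronic energy with zero-point energy, between the separate, relaxed molecules of the two sides.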